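`CC(C)(C)[C:2]([S:8][CH2:9][CH:3]=[CH2:7])=[CH2:4]>>CC(C)(C)[C:2](=[S:8])[CH2:4][CH2:7][CH:3]=[CH2:9]`

`Fc1cccc([C:2]([S:8][CH2:9][CH:3]=[CH2:7])=[CH2:4])c1>>Fc1cccc([C:2](=[S:8])[CH2:4][CH2:7][CH:3]=[CH2:9])c1`

Taken from left to right as drawn, the one reaction is a Claisen-type [3,3]-sigmatropic rearrangement of an allyl vinyl or allyl aryl ether, sulfide or amine and so is the other.

The tert-butyl member and the 3-fluorophenyl member share one chain of six labelled atoms on the left-hand side: C4, C2, S8, C9, C3 and C7. There, each reactant is an allyl vinyl sulfide: C4-C2 and C3-C7 are double bonds, and S8 links C2 to C9. On the right-hand side, each product has the new bond C4-C7, and S8-C9 is lost. C2-S8 rises to a double bond, C9-C3 rises to a double bond, C4-C2 drops to a single bond, and C3-C7 drops to a single bond. S8 is there bonded to C2 alone, and C9 is a terminal methylene carbon on C3. The one group changed is the substituent on C2: tert-butyl in the tert-butyl member, 3-fluorophenyl in the 3-fluorophenyl member. On both sides it sits on C2, an atom whose bonds change, and it is attached by one bond: through its quaternary carbon in the tert-butyl member, through a ring carbon in the 3-fluorophenyl member. The fluorine of the 3-fluorophenyl member stands further off, at the meta position of the ring.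

Lower means further towards the negative; at 1.0 kcal/mol or less apart, two reaction energies are too close to call; the structures of reactants and products were optimised once, at B3LYP-D3(BJ)/def2-SVP, and their harmonic frequencies come from that level too; a reaction energy is, for both members, the difference between the reactant and the product, each at its lowest located minimum, left-hand side subtracted from right-hand side; neither the level nor the medium changes: each number is a reaction energy at B3LYP-D3(BJ)/def2-SVP in the gas phase; the zero-point-corrected energy of a molecule is its electronic energy together with what its harmonic vibrations hold at absolute zero. The tert-butyl member's reaction energy in electronic energy amounts to -6.1 kcal/mol, the 3-fluorophenyl member's to -4.8 kcal/mol, so that the tert-butyl member lies 1.3 kcal/mol lower. The reaction energies in the zero-point-corrected energy are -5.1 kcal/mol (the tert-butyl member) and -3.6 kcal/mol (the 3-fluorophenyl member); the difference comes to 1.5 kcal/mol, and the lower value belongs to the tert-butyl member. The difference, the 3-fluorophenyl member's reaction energy less the tert-butyl member's, is what a formal exchange would cost or give: the 3-fluorophenyl member's reaction forwards together with the tert-butyl member's backwards. The shifts from electronic energy to the zero-point-corrected energy are +1.0 kcal/mol (the tert-butyl member) and +1.2 kcal/mol (the 3-fluorophenyl member); that takes the difference from +1.3 kcal/mol to +1.5 kcal/mol: a change of 0.2 kcal/mol. For 1,477 pairs from 1,515 reactions of the class, a pair's difference changes by a median of 0.2 kcal/mol, against 0.4 kcal/mol for a reaction energy alone, both as sizes; in eight pairs out of ten the change is 0.4 kcal/mol or less; of 1,083 pairs with a lower member in electronic energy, that member is still the lower in the zero-point-corrected energy in 1,047, the other one in none, and the call is too close in 36; this pair is part of that count. Looking ahead to the next pair of this class, the difference in electronic energy is kept as the estimate in the zero-point-corrected energy, with 0.4 kcal/mol either way covering eight cases out of ten; in 1,047 of the 1,083 ranked pairs the lower member stays the same; single reaction energies are shifted at least twice as much, 0.4 kcal/mol against 0.2 kcal/mol in the median; what is measured is the change of the kind of energy, not the error of the harmonic treatment. For this pair the rule is off by 0.2 kcal/mol, a miss within the 0.4 kcal/mol that covers eight pairs in ten; in electronic energy as in the zero-point-corrected energy, the lower reaction energy belongs to the tert-butyl member.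

How often such an estimate holds was counted on some computed cases of the class; for further cases it may hold less often.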